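Which bonds have to be made and broken in `CC[C:6]#[N+:8][CH-:1]/[C:7](C)=[N:3]/c1ccc(F)cc1>>CC[c:6]1[n:8][cH:1][c:7](C)[n:3]1-c1ccc(F)cc1`, and what does the barrier of this step say for a next step of its class? The step drawn here, read from left to right, is a ring closure of a C-imidoyl nitrile ylide to an imidazole.

The one bond to be made is C6-N3, and the drawing marks no bond as broken. In the reactant, C6 and N3 stand at the two ends of an open chain of five atoms, which runs from C6 through N8, C1 and C7 to N3. Along this chain, C6-N8 is a triple bond, C1-C7 a single bond and C7-N3 a double bond. N8 carries the formal positive charge and C1 the formal negative charge. C1 also bears one hydrogen, C6 bears an ethyl group, and C7 bears a methyl group. N3 bears a phenyl ring with a fluorine para to the nitrogen.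

C6-N3 closes the chain into a ring. In the same step, C6-N8 drops from a triple bond to a ring bond, C7-N3 drops to a single bond, and C1-C7 rises to a double bond. The product is a neutral five-membered imidazole ring, in which the formal charges are gone and N3, still bearing its aryl group, is now bonded to C6 as well as C7.

Counted from the reactant at its lowest located minimum: electronic energies, gas phase, geometries from B3LYP-D3(BJ)/def2-SVP throughout. 1.9 kcal/mol at M06-2X/def2-TZVP, 0.7 kcal/mol at ωB97M-V/def2-TZVP: this step's barrier moves by -1.2 kcal/mol between the two. The moves of 77 steps computed alike in its class have the median -1.3 kcal/mol; the middle eight tenths reach from -1.8 kcal/mol to +0.8 kcal/mol: this step lies inside that span. The steps scatter around the class's median move, -1.3 kcal/mol, by more than its size, so mind the allowance first; for a next step computed alike, put the ωB97M-V/def2-TZVP barrier at the M06-2X/def2-TZVP barrier plus the class's median, allowance 2.1 kcal/mol: among the steps counted the allowance covered eight of ten or more. If nothing is added, this step's barrier at M06-2X/def2-TZVP is 1.2 kcal/mol off the one at ωB97M-V/def2-TZVP; counting the median in, the sum is 0.6 kcal/mol, the distance 0.1 kcal/mol: within the allowance. None of the 77 steps counted is this step.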